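`Fc1cccc(C[S@H+:4][SiH2-:3])c1`

What does it cost to carry H4 from S4 over to Si3?

The step as drawn: `Fc1cccc(C[S@H+:4][SiH2-:3])c1>>Fc1cccc(C[S:4][SiH3:3])c1`. The step drawn here, read from left to right, is a shift of a hydrogen from sulfur to silicon in the Lewis adduct of a silylene with a single thiol molecule, the second half of the insertion into the S-H bond, computed in the gas phase.

Start with the left side. S4 holds three partners: H4, Si3 and a methylene carbon. It also carries the formal plus charge. Si3 carries the formal minus charge and two hydrogens of its own. The methylene carbon bears a phenyl ring with a fluorine meta to it, and none of that group is touched in the drawing. On the right side both formal charges are gone, S4 holds two partners and Si3 holds three hydrogens. So the bookkeeping is short: Si3-H4 forms and S4-H4 breaks. The Si3-S4 bond is drawn single on both sides.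

That leaves several things open. Does the path stop anywhere between the two ends? How long are the two reacting bonds at the saddle point? Is either one ahead of the other, and where does the saddle point lie? Which way does charge move between S4 and Si3?

By bond order is meant the Wiberg bond order in the IAO basis, by charge the IAO charge, at B3LYP-D3(BJ)/def2-SVP.

On the first question, the path runs in one stage. For scale, the path starts with S4-H4 measuring 1.36 Å at the reactant end of the path and finishes with Si3-H4 measuring 1.49 Å at the product end of the path. Next comes Si3-H4 at 1.66 Å and S4-H4 at 1.63 Å at the transition state. The bond orders there are the better gauge of progress, and the optimised structure has an Si3-H4 bond order of 0.53 and an S4-H4 bond order of 0.44. Si3-H4 and S4-H4 are about equally far along at the transition state, and on average the two forming and breaking bonds stand at 57% of their change in bond order at the transition state. Worth noting for later: the calculation also gives a synchronicity of 1.00 at the transition state. As for its place between the ends, the saddle point is central.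

The bond that is drawn alike on both sides still deserves a look, and here the structure has an Si3-S4 bond order of 0.77 at the transition state.

Now the charge question. The reactant carries 0.21 e on S4 at the reactant end of the path and -0.06 e on Si3. Beside those stand -0.03 e on S4 at the transition state and 0.18 e on Si3.

Then the cost itself. The level is ωB97M-V/def2-TZVP//B3LYP-D3(BJ)/def2-SVP in the gas phase, the energies are given in electronic energy and a barrier is counted from the minimum at the reactant end of the path, unless something else is named. For the hydrogen shift the calculation arrives at a barrier of 18.2 kcal/mol in electronic energy above the minimum at the reactant end of the path at ωB97M-V/def2-TZVP//B3LYP-D3(BJ)/def2-SVP in the gas phase. And where does the step end? The last number to keep is a reaction energy that comes to -46.9 kcal/mol in electronic energy between the minima at the two ends of the path at ωB97M-V/def2-TZVP//B3LYP-D3(BJ)/def2-SVP in the gas phase.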